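Which bonds have to be made and broken in `C/[C:1](=[CH:3]/[C:9](c1ccncc1)=[O:6])[O:7][CH:5]=O>>C[C:1](/[CH:3]=[C:9](/c1ccncc1)[O:6][CH:5]=O)=[O:7]`? O6-C5 forms and O7-C5 breaks, so C5, with its doubly bound oxygen and its hydrogen, passes from O7 to O6.

What must happen in the chain of five atoms that links those two oxygens? C9-C3 rises to a double bond, and C1-O7 rises to a double bond. O6-C9 drops to a single bond, and C3-C1 drops to a single bond. The methyl group remains on C1 and the pyridine ring remains on C9. The step drawn here, read from left to right, is a 1,5-shift of an acyl group between the two oxygens of an enol ester of a 1,3-dicarbonyl compound.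

How high is the saddle point between the two ends? One saddle point can be quoted as several numbers, all correct. One convention applies throughout: unless something else is named, an energy here is an electronic energy at ωB97M-V/def2-TZVP on geometries from B3LYP-D3(BJ)/def2-SVP in the gas phase, and a barrier is counted from the reactant at its lowest located minimum. For this step the calculation finds an 11.9 kcal/mol barrier in electronic energy above the reactant at its lowest located minimum at ωB97M-V/def2-TZVP//B3LYP-D3(BJ)/def2-SVP in the gas phase.

What becomes of that number when the same structures are taken to other levels? The barrier in electronic energy above the reactant at its lowest located minimum in the gas phase, always with the saddle point and the minima on both sides as optimised at B3LYP-D3(BJ)/def2-SVP, comes to 10.5 kcal/mol at B3LYP-D3(BJ)/def2-SVP, 13.9 kcal/mol at M06-2X/6-31G(d), 9.8 kcal/mol at PBE0-D3(BJ)/def2-SVP, 12.2 kcal/mol at ωB97X-D/def2-TZVP and 11.9 kcal/mol at ωB97M-V/def2-TZVP.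

How large is each shift against the level that produced the geometries? Three of the levels can be held against it, one at a time. For the first of them, set against B3LYP-D3(BJ)/def2-SVP, M06-2X/6-31G(d)//B3LYP-D3(BJ)/def2-SVP raises the barrier, counted from the reactant at its lowest located minimum, by 3.3 kcal/mol, both in electronic energy in the gas phase. For the second, set against B3LYP-D3(BJ)/def2-SVP, PBE0-D3(BJ)/def2-SVP//B3LYP-D3(BJ)/def2-SVP moves the barrier, counted from the reactant at its lowest located minimum, by 0.8 kcal/mol, which counts as about the same, both in electronic energy in the gas phase. For the third, set against B3LYP-D3(BJ)/def2-SVP, ωB97X-D/def2-TZVP//B3LYP-D3(BJ)/def2-SVP raises the barrier, counted from the reactant at its lowest located minimum, by 1.6 kcal/mol, both in electronic energy in the gas phase.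

Where does the step lead? It arrives at `C[C:1](=[O:7])/[CH:3]=[C:9](\[O:6][CH:5]=O)c1ccncc1`, which holds the same atoms as the reactant, with C5 now attached to O6. The path shows a reaction energy in electronic energy between the minima at the two ends of the path at B3LYP-D3(BJ)/def2-SVP in the gas phase that comes to 0.1 kcal/mol. The same path shows a reaction energy in electronic energy between the minima at the two ends of the path at ωB97M-V/def2-TZVP//B3LYP-D3(BJ)/def2-SVP in the gas phase that comes to 0.2 kcal/mol.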